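A: Start with the groups on the reacting atoms in `CCC[C:1](=[O:5])[C:2]1=[C:9]([CH3:6])CCCC1>>CCC/[C:1]([OH:5])=[C:2]1\CCCC[C:9]1=[CH2:6]`. C1 carries the carbonyl oxygen O5 and a propyl chain. Its neighbour C2 is a ring carbon, doubly bonded to the ring carbon C9, and C9 bears the methyl carbon C6, with H6 among its hydrogens.

B: And what does the drawing demand?

A: The H6-O5 bond forms and the H6-C6 bond breaks. In the same step, C6-C9 rises to a double bond and C2-C1 rises to a double bond, while C9-C2 drops to a single bond and C1-O5 drops to a single bond.

A: As drawn, from left to right, this step is a [1,5] sigmatropic shift of hydrogen from a methyl group, cis to the carbonyl group, to the oxygen of an enone or enal, giving a dienol.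

B: What would one expect from these structures alone?

A: The forecaster reasoned that the shift would run in one stage, with H6 shared between C6 and O5. The forecaster thought the carbon-hydrogen bond strong and not very polarised, so it expected H6-C6 to change before H6-O5. The forecaster reasoned that the dienol would trade a strong carbonyl for a weaker carbon-carbon double bond plus a hydroxyl group, so it expected an uphill step and a late transition state. It expected the barrier to be raised a little by that uphill cost.

B: Then on to the path.

A: Unless the sentence names something else, read every energy as electronic energy at B3LYP-D3(BJ)/def2-SVP in the gas phase and every barrier as measured from the minimum at the reactant end of the path. Bond orders are Wiberg bond orders in the IAO basis.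

B: How many stages does the path run in?

A: The blind forecast that the path would run in one stage holds: the path runs in one stage.

B: Take H6 on the way up: how far does it stand from O5 and from C6?

A: The point at 24% of the stretch of the path in which the bonds change has an electronic energy at B3LYP-D3(BJ)/def2-SVP in the gas phase of 18.0 kcal/mol above the minimum at the reactant end of the path, with 1.54 Å for H6-O5 (bond order 0.14), 1.15 Å for H6-C6 (0.75).

B: Where does the transition state lie?

A: The transition state lies at 43% of the stretch of the path in which the bonds change. On the bond orders, the blind forecast that the transition state would be late does not hold: the two forming and breaking bonds have made 54% of their change in bond order at the transition state, on average: by that measure (under 40% early, over 60% late) it is central; where it lies on the way, in per cent of the stretch, is another measure.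

B: Do H6-C6 and H6-O5 change together or one after the other?

A: The blind forecast that H6-C6 would change before H6-O5 along the path stays open: the calculation does not settle it. H6-C6 and H6-O5 are about equally far along at the transition state.

B: How high is the transition state?

A: For the transition state, the calculation gives a barrier that comes to 30.5 kcal/mol in electronic energy above the minimum at the reactant end of the path at ωB97M-V/def2-TZVP//B3LYP-D3(BJ)/def2-SVP in the gas phase. The path itself carries a barrier that comes to 27.3 kcal/mol in electronic energy above the minimum at the reactant end of the path at B3LYP-D3(BJ)/def2-SVP in the gas phase. The blind forecast of 38.0 kcal/mol for the barrier in electronic energy above the minimum at the reactant end of the path at B3LYP-D3(BJ)/def2-SVP in the gas phase turned out 10.7 kcal/mol too high.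

B: And further on, where do H6-O5 and H6-C6 stand?

A: The point at 75% of the stretch of the path in which the bonds change has an electronic energy at B3LYP-D3(BJ)/def2-SVP in the gas phase of 19.1 kcal/mol above the minimum at the reactant end of the path, with 0.99 Å for H6-O5 (bond order 0.72), 1.73 Å for H6-C6 (0.11). The point at 75% of that stretch is not the path's end: its energy stands 7.6 kcal/mol above the minimum at the product end of the path. The step as a whole carries a reaction energy of 11.5 kcal/mol in electronic energy between the minima at the two ends of the path at B3LYP-D3(BJ)/def2-SVP in the gas phase.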